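Two new bonds have to be made in `CC/[C:9](=[CH:1]\CCC[CH:4]=[CH2:2])[CH:6]=[CH2:3]>>CC[C:9]1=[CH:6][CH2:3][CH2:2][C@@H:4]2CCC[C@H:1]21`: C1-C4 and C3-C2. Around them the drawn bonds change as well: C1-C9, C6-C3 and C4-C2 each drop to a single bond, and C9-C6 rises to a double bond. Three methylene groups link C1 to C4, so both new bonds form within one molecule. The product is a five-membered ring fused to a six-membered ring, with an ethyl group on the double bond of the six-membered ring. The step drawn here, read from left to right, is an intramolecular Diels-Alder reaction.

Anyone planning this reaction wants one number for the barrier, yet one saddle point can be quoted as several barriers. How high is the climb to the saddle point? Which kind of energy is being quoted, and from where does the count start? What does the step release at the end?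

As the working convention, energies are given in electronic energy at ωB97M-V/def2-TZVP//B3LYP-D3(BJ)/def2-SVP in the gas phase and a barrier is counted from the reactant at its lowest located minimum, unless something else is named. On that footing, the step faces a barrier that comes to 28.3 kcal/mol above the reactant at its lowest located minimum, in electronic energy at ωB97M-V/def2-TZVP//B3LYP-D3(BJ)/def2-SVP in the gas phase.

The first term to put in is zero-point energy. Zero-point energy is the vibrational energy that a molecule keeps in its lowest vibrational state. With that term included, the count becomes a barrier that comes to 29.0 kcal/mol above the reactant at its lowest located minimum, in electronic energy with zero-point energy at ωB97M-V/def2-TZVP//B3LYP-D3(BJ)/def2-SVP in the gas phase. As a cross-check, at B3LYP-D3(BJ)/def2-SVP in the gas phase, electronic energy with zero-point energy in place of electronic energy moves the barrier, counted from the reactant at its lowest located minimum, by 0.7 kcal/mol: the two values count as about the same.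

Next comes enthalpy, which gives a barrier that comes to 27.7 kcal/mol above the reactant at its lowest located minimum, in enthalpy at ωB97M-V/def2-TZVP//B3LYP-D3(BJ)/def2-SVP in the gas phase. The same cross-check runs here too: at B3LYP-D3(BJ)/def2-SVP in the gas phase, enthalpy in place of electronic energy moves the barrier, counted from the reactant at its lowest located minimum, by 0.6 kcal/mol: the two values count as about the same.

Free energy is the next kind to place. The harmonic treatment of the vibrations yields a barrier that comes to 31.5 kcal/mol above the reactant at its lowest located minimum, in free energy (harmonic, 1 atm) at ωB97M-V/def2-TZVP//B3LYP-D3(BJ)/def2-SVP in the gas phase. With the other standard state, the entry is a barrier that comes to 31.5 kcal/mol above the reactant at its lowest located minimum, in free energy (harmonic, 1 M) at ωB97M-V/def2-TZVP//B3LYP-D3(BJ)/def2-SVP in the gas phase. The low modes can be treated another way, and that treatment yields a barrier that comes to 30.7 kcal/mol above the reactant at its lowest located minimum, in free energy (low modes after Grimme, 1 atm) at ωB97M-V/def2-TZVP//B3LYP-D3(BJ)/def2-SVP in the gas phase. Its counterpart at the other standard state is a barrier that comes to 30.7 kcal/mol above the reactant at its lowest located minimum, in free energy (low modes after Grimme, 1 M) at ωB97M-V/def2-TZVP//B3LYP-D3(BJ)/def2-SVP in the gas phase.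

All of these count from the same place. Where else can the count start? The path begins at a minimum of its own, and from there the step faces a barrier that comes to 24.9 kcal/mol above the minimum at the reactant end of the path, in electronic energy at ωB97M-V/def2-TZVP//B3LYP-D3(BJ)/def2-SVP in the gas phase.

Where does the step lead? The step has a reaction energy that comes to -38.9 kcal/mol between the minima at the two ends of the path, in electronic energy at ωB97M-V/def2-TZVP//B3LYP-D3(BJ)/def2-SVP in the gas phase. The path also shows a reaction energy that comes to -36.1 kcal/mol between the minima at the two ends of the path, in electronic energy at B3LYP-D3(BJ)/def2-SVP in the gas phase.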